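`C[C:11]1=[C:3](c2ccco2)[CH2:10][CH:9]=[CH:7][CH2:8]1>>C[c:11]1[c:3](-c2ccco2)[cH:10][cH:9][cH:7][cH:8]1.[H][H]`

`C[C:11]1=[C:3](Oc2ccccc2)[CH2:10][CH:9]=[CH:7][CH2:8]1>>C[c:11]1[c:3](Oc2ccccc2)[cH:10][cH:9][cH:7][cH:8]1.[H][H]`

As drawn, from left to right, either reaction is a loss of dihydrogen from a cyclohexa-1,4-diene to an arene.

Same in both: the ring and the bond changes. The 2-furyl member and the phenoxy member each start from a six-membered carbon ring with two double bonds, one joining C3 and C11, the other joining C7 and C9. A methyl group sits on C11. C10 and C8 are the two methylene carbons, across the ring from each other, and H10 on C10 and H8 on C8 are the hydrogens that react. In both reactions H10-C10 breaks, C8-H8 breaks, and H10-H8 forms.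

One group differs, the one on C3. In the 2-furyl member, C3 carries a furan ring, attached through the ring carbon next to the furan oxygen. In the phenoxy member, C3 carries an oxygen atom that bears a phenyl ring. C3 is bonded directly to C10, the carbon that gives up H10, and to C11, which is bonded to C8. The group therefore sits next to a reacting atom, with none of the three drawn bond changes on C3 itself.

The products are dihydrogen, made of H10 and H8, and an arene whose six ring carbons are those of the starting ring, with the methyl group on C11 and the differing group on the neighbouring C3.

No lower barrier is named where the two lie within 1.0 kcal/mol; the level and the medium stay the same throughout: B3LYP-D3(BJ)/def2-SVP, in the gas phase; the two barriers have one kind of zero: the reactant at its lowest located minimum; one set of geometries, from B3LYP-D3(BJ)/def2-SVP, serves both kinds of energy, and the harmonic frequencies come from there too; a zero-point-corrected energy holds the electronic energy and the zero-point energy of the harmonic vibrations.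

In electronic energy the calculation gives 45.9 kcal/mol for the 2-furyl member and 48.3 kcal/mol for the phenoxy member; the gap is 2.4 kcal/mol, and the lower barrier is the 2-furyl member's.

In the zero-point-corrected energy one finds a barrier of 41.2 kcal/mol for the 2-furyl member and of 43.7 kcal/mol for the phenoxy member; between the two lies a gap of 2.5 kcal/mol, the 2-furyl member being the lower.

Going from electronic energy to the zero-point-corrected energy, the barrier of the 2-furyl member moves by -4.7 kcal/mol, that of the phenoxy member by -4.6 kcal/mol: the gap (the phenoxy member's barrier less the 2-furyl member's) goes from +2.4 kcal/mol to +2.5 kcal/mol and so moves by 0.1 kcal/mol.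

With 107 pairs of 71 reactions of this class counted, barriers move by 4.7 kcal/mol in the median, gaps by 0.1 kcal/mol, each taken without its sign; in eight of ten pairs the gap moves by 0.2 kcal/mol at most; where the gap is called in electronic energy, in 45 pairs, the order holds in the zero-point-corrected energy in 44, turns in none and is too close to call in 1; the count holds this pair too.

Where a further pair of the class comes in, the gap in the zero-point-corrected energy is estimated as the gap in electronic energy, plus or minus 0.2 kcal/mol in eight cases of ten; a barrier by itself moves by 4.7 kcal/mol in the median, at least twice as far as a gap (0.1 kcal/mol); none of these numbers says how accurate the harmonic treatment is.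

This pair's gap moves by 0.1 kcal/mol, within the 0.2 kcal/mol that eight of ten keep; the pair's order holds: the 2-furyl member has the lower barrier in electronic energy and in the zero-point-corrected energy.

How often such an estimate holds was counted on some computed cases of the class; for further cases it may hold less often.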